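`[H]/N=C(\N)NC(=O)c1c[n:8][n:7](-[c:2]2[cH:1]ccc3[nH]c(=O)cc[c:5]32)[c:4]1[CH:6](C)C`, compound P, is the place to begin. Start at the guanidine end of the drawing, step through its nitrogen into the amide carbonyl, and you land on a pyrazole ring. N7 of that ring is bonded to C2 of a quinolinone, whose lactam sits on the far side of the fused system, and N7-C2 is the bond we care about. Of the four atoms beside the axis of compound P, C5 belongs to a fused ring, C1 bears a hydrogen, C4 bears a branched alkyl carbon and N8 is bare. The step, each time, is the passage of two joined aromatic rings through a common plane. In the flat form of compound P C4 lines up with C1, and N8 with C5. The neural network potential OrbMol v2 yielded both geometries and energies. The angle between the two ring planes of compound P reads 6° in the transition structure, against about 90° in the first minimum and about 80° in the second minimum. Where C4 of compound P passes C1, H6···H1 closes to 1.67 Å at the saddle point.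

`Cc1c2[c:13]([n:15](-[c:16]3[cH:9]ccc[c:12]3C(C)C)[n:11]1)[NH:10]C(=O)[C@H](C)S[C@@H]2c1ccc(Oc2ccccc2)cc1`, compound Q, is the next drawing. Start at the terminal phenyl ring, go through the ether oxygen to another benzene ring, and walk on to the ring carbon bonded to sulfur. That carbon belongs to a lactam ring fused to a pyrazole, with a methyl group on the pyrazole and another methyl group on the carbon between sulfur and the lactam carbonyl. N15 of the pyrazole is bonded to C16 of a benzene ring, and N15-C16 is the moving bond. Next to the axis of compound Q, C13 belongs to a fused ring, N11 is bare, C12 bears a branched alkyl carbon and C9 bears a hydrogen. At the transition state C13 of compound Q faces C9 and N11 faces C12. At the saddle point the twist about N15-C16 of compound Q comes to 1°; it is about 65° in the first minimum and about 65° in the second minimum. At the transition state, where C13 of compound Q meets C9, H10···H9 is down to 2.05 Å.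

`OCc1ccc(-c2n3cccc[c:20]3[c:19](-[c:21]3[c:17](C[OH:23])ccc[cH:22]3)[n:18]2)o1`, compound R, opens with a hydroxymethyl group on a furan. The furan is bonded to the imidazole half of an imidazopyridine, at the carbon between its ring nitrogens, and C19 on that same half is bonded to C21 of a benzene ring. C21-C19 turns here. Of the four atoms beside the axis of compound R, C20 belongs to a fused ring, N18 is bare, C17 bears a methylene carbon and C22 bears a hydrogen. That methylene carries a hydroxyl group, with H23 on its oxygen. Going through the plane brings C17 of compound R past N18 and C22 past C20. The twist about C21-C19 of compound R reads 6° in the transition state, against about 40° in the first minimum and about 35° in the second minimum. On the edge where C17 of compound R faces N18, the closest contact at the saddle point is H23···N18 at 1.97 Å.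

Now the question I care about for the series: how do the barriers rank? Barriers start from the starting form, in gas-phase electronic energy. On that scale the set gives a barrier of 4.8 kcal/mol for compound R and a saddle point 10.5 kcal/mol above the start for compound Q. The list ends with a 15.9 kcal/mol barrier for compound P. A single starting conformer stands behind each barrier. The end of compound P lies at 0.1 kcal/mol against the start, which counts as level. The end minus the start of compound Q is 0.3 kcal/mol, too little to call one the lower. The end of compound R lies 3.3 kcal/mol above the start. The barriers rise in the order compound R, compound Q, compound P. Look again at what hangs off each core: a guanidine amide on compound P, a phenoxyphenyl group on compound Q, a furan with its hydroxymethyl group on compound R. These are different molecules, so a gap in barrier need not come from the axis alone. I kept to the drawn axis in each case, with the far groups left as drawn. A single transition state was computed for each molecule, and more may exist. Take all this with the method note from earlier in this message. The potential was trained to match ωB97M-V with def2-TZVPD.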